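The reaction `C=CC[N:1]=[N+:9]=[N-:8].C/[CH:4]=[CH:6]/C=O>>C=CC[N:1]1[N:9]=[N:8][C@@H:4](C)[C@@H:6]1C=O` has to make two bonds, N1-C6 and N8-C4. No atom leaves: every atom of the two reactants stands in the product. In exchange, N1-N9 drops to a single bond and C6-C4 drops to a single bond. N9-N8 is drawn double in both the azide and the product. The step is a cycloaddition of an azide to a carbon-carbon double bond, and its product is a triazoline.

The azide `C=CC[N:1]=[N+:9]=[N-:8]` is an unbranched chain of three nitrogens. N1 carries the allyl group, N9 stands in the middle with a formal positive charge, and N8 is the end atom with a formal negative charge. The aldehyde `C/[CH:4]=[CH:6]/C=O` has its carbon-carbon double bond between C4 and C6. C4 carries the methyl group and C6 the formyl group, and these two groups are drawn trans across that double bond. The azide has a carbon-carbon double bond of its own, in the allyl group, but this one stays as drawn, and so does the carbonyl group of the aldehyde.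

Each end of the nitrogen chain has to meet one end of the double bond. The labels give the pairing: N1, with its allyl group, meets C6, which bears the formyl group, and N8 meets C4, which bears the methyl group. The product `C=CC[N:1]1[N:9]=[N:8][C@@H:4](C)[C@@H:6]1C=O` shows the outcome. Its ring runs from N1 through N9, N8, C4 and C6 and back to N1. N1 is now bonded to N9, to C6 and to the methylene carbon of the allyl group, and no nitrogen in the product carries a formal charge. C4 and C6 are drawn as stereocentres. N1-C6 and N8-C4 form in the same step. At the saddle point of this step the reacting atoms form a ring of five atoms, and the carbonyl group of the aldehyde is s-trans to the reacting C6-C4 double bond.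

Each number in a solvent rests on single points at the gas-phase geometries, in electronic energy at B3LYP-D3(BJ)/def2-SVP, and is set against the gas phase; the barrier is counted from the complex of the two partners; up to 0.5 kcal/mol counts as about the same. For this saddle point the calculation gives a barrier of 19.0 kcal/mol in the gas phase. Acetonitrile raises the barrier by 0.5 kcal/mol in the conductor-like model and lowers it by 0.1 kcal/mol in SMD: both count as about the same as in the gas phase. Toluene raises the barrier by 0.3 kcal/mol in the conductor-like model and lowers it by 0.3 kcal/mol in SMD: both count as about the same as in the gas phase. Between the two solvents in the conductor-like model the barrier differs by 0.2 kcal/mol, which counts as about the same. By charge is meant the IAO charge. The labelled atoms are N1, N9 and N8 of the azide group and C4 and C6 of the carbon-carbon double bond of the aldehyde; at them N1-C6 and N8-C4 form, and N1-N9 and C6-C4 drop to a single bond. At the transition state the labelled atoms bear 0.27 e less charge, signs aside, than at the reactant end of the path. In every 100 steps computed alike whose labelled atoms bear over 0.10 e less charge, signs aside, at the transition state, acetonitrile in the conductor-like model lowers the barrier in 31, raises it in 34 and leaves it about the same in 35: this step belongs to the 35 with about the same barrier; in SMD acetonitrile leaves this step's barrier about the same.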